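Read as drawn, the ylide `C/[N+:9]([CH2-:2])=[CH:6]/C#N` carries three reacting atoms in a row: the bare methylene C2 with the formal negative charge, the positively charged N9 with its methyl group, and C6, which bears one hydrogen and the cyano group. The partner `CN(C)[CH:4]=[CH2:7]` is an alkene whose C4 holds the dimethylamino group, while C7 is an unsubstituted methylene end. In the product `CN(C)[C@@H:4]1[CH2:2][N:9](C)[C@@H:6](C#N)[CH2:7]1` the new bond C6-C7 and the new bond C2-C4 are both in place. The drawn product is a saturated five-membered ring with the nitrogen in it. The cyano group and the dimethylamino group end up on ring carbons that are separated by one methylene group. The transition state located for this step has the endo shape.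

The forecaster reasoned that the amino nitrogen pushes electron density onto the terminal alkene carbon, and that this carbon would seek the cyano-bearing end of the ylide. It reasoned that two electron-rich partners should give a poorer orbital pairing than an ylide with an electron-poor alkene. The cyano group was expected to compensate in part, so the forecaster expected a barrier that is neither very low nor prohibitive. Some cost was also expected from twisting the amino nitrogen out of conjugation and from pyramidalising the ylide carbons. For the reaction energy, the forecaster argued that a charge-separated ylide and a pi bond are traded for two sigma bonds in a neutral ring, so a strongly negative value was expected.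

A convention is needed at this point: barriers are counted from the separated molecules; unless something else is named they are given in electronic energy, in the gas phase, at ωB97M-V/def2-TZVP//B3LYP-D3(BJ)/def2-SVP. For the endo saddle point the calculation finds a 10.1 kcal/mol barrier in electronic energy above the separated molecules at ωB97M-V/def2-TZVP//B3LYP-D3(BJ)/def2-SVP in the gas phase. On the height of this climb, the blind forecast of 11.0 kcal/mol for the barrier in electronic energy above the separated molecules at ωB97M-V/def2-TZVP//B3LYP-D3(BJ)/def2-SVP in the gas phase lies 0.9 kcal/mol over the calculated value and counts as a hit. Across the whole step, the two sides are separated by a reaction energy of -58.3 kcal/mol in electronic energy between the separate, relaxed molecules of the two sides at ωB97M-V/def2-TZVP//B3LYP-D3(BJ)/def2-SVP in the gas phase. The blind forecast of -45.0 kcal/mol for the reaction energy in electronic energy between the separate, relaxed molecules of the two sides at ωB97M-V/def2-TZVP//B3LYP-D3(BJ)/def2-SVP in the gas phase lies 13.3 kcal/mol over the calculated value.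

The same saddle point can be quoted in other kinds of energy. With the vibrational ground level included, going from electronic energy to electronic energy with zero-point energy at B3LYP-D3(BJ)/def2-SVP in the gas phase raises the barrier, counted from the separated molecules, by 1.6 kcal/mol. For the thermal step beyond that, going from electronic energy to enthalpy at B3LYP-D3(BJ)/def2-SVP in the gas phase moves the barrier, counted from the separated molecules, by 0.8 kcal/mol, which counts as about the same. The harmonic free energy is a different matter, and the result is a 25.1 kcal/mol barrier in free energy (harmonic, 1 atm) above the separated molecules at ωB97M-V/def2-TZVP//B3LYP-D3(BJ)/def2-SVP in the gas phase. In the treatment of low modes after Grimme, each vibration's entropy is placed between that of a harmonic oscillator and that of a free rotor, closer to the rotor the softer the vibration, while zero-point energy and enthalpy stay harmonic. Applied to this step, it yields a 25.3 kcal/mol barrier in free energy (low modes after Grimme, 1 atm) above the separated molecules at ωB97M-V/def2-TZVP//B3LYP-D3(BJ)/def2-SVP in the gas phase. Changing the standard state as well leaves a 23.4 kcal/mol barrier in free energy (low modes after Grimme, 1 M) above the separated molecules at ωB97M-V/def2-TZVP//B3LYP-D3(BJ)/def2-SVP in the gas phase.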